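`C#C[C:3](C)=[O:4].[H]/N=[CH:5]/[NH2:2]`

Let us start with the bookkeeping, and you can follow it atom by atom. C3-H5 forms and O4-H2 forms; C5-H5 breaks and N2-H2 breaks. That makes two bonds formed and two bonds broken, all within a single step. Alongside them, C3-O4 drops to a single bond and N2-C5 rises to a double bond.

Who are the partners? The ketone is `C#C[C:3](C)=[O:4]`, with an ethynyl group and a methyl group on the carbonyl carbon C3. The hydrogen source is `[H]/N=[CH:5]/[NH2:2]`, where C5 carries H5 and the neighbouring amino nitrogen N2 carries H2. So two hydrogens leave adjacent atoms of one molecule and arrive on adjacent atoms of the other. The products are the alcohol `C#CC(C)O` and `N=C=N`.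

What does the saddle point look like? Count the reacting atoms round: C3, O4, H2, N2, C5, H5, and back to C3. At the transition state these form a ring of six atoms.

Now you need an energy, and an energy is always an energy at some level. Here is the convention for today: unless something else is named, an energy here is an electronic energy at B3LYP-D3(BJ)/def2-SVP in the gas phase, and a barrier is counted from the separated molecules. The saddle point and the minima on both sides were optimised at that level; every other level you will meet is a single point on those structures.

How high is the barrier at the geometry's own level? The calculation finds a barrier in electronic energy above the separated molecules at B3LYP-D3(BJ)/def2-SVP in the gas phase that comes to 37.7 kcal/mol. And what does the step cost from one side to the other? Here the result is a reaction energy in electronic energy between the separate, relaxed molecules of the two sides at B3LYP-D3(BJ)/def2-SVP in the gas phase that comes to 11.4 kcal/mol.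

What happens if you leave out the dispersion term and keep everything else? You then have a barrier in electronic energy above the separated molecules at B3LYP/def2-SVP//B3LYP-D3(BJ)/def2-SVP in the gas phase that comes to 42.0 kcal/mol. As a difference, at B3LYP-D3(BJ)/def2-SVP, in electronic energy, the D3(BJ) dispersion term lowers the barrier, counted from the separated molecules, by 4.4 kcal/mol. For the two sides of the step you then obtain a reaction energy in electronic energy between the separate, relaxed molecules of the two sides at B3LYP/def2-SVP//B3LYP-D3(BJ)/def2-SVP in the gas phase that comes to 11.6 kcal/mol.

Next, take a level with another name and another basis set. For the climb it yields a barrier in electronic energy above the separated molecules at M06-2X/def2-TZVP//B3LYP-D3(BJ)/def2-SVP in the gas phase that comes to 45.2 kcal/mol. How does that stand against our starting number? Well, set against B3LYP-D3(BJ)/def2-SVP, M06-2X/def2-TZVP//B3LYP-D3(BJ)/def2-SVP raises the barrier, counted from the separated molecules, by 7.5 kcal/mol, both in electronic energy in the gas phase. For the two sides of the equation you get a reaction energy in electronic energy between the separate, relaxed molecules of the two sides at M06-2X/def2-TZVP//B3LYP-D3(BJ)/def2-SVP in the gas phase that comes to 6.9 kcal/mol.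

One level is left on our list. Begin this time with the reaction energy, which comes out as a reaction energy in electronic energy between the separate, relaxed molecules of the two sides at ωB97M-V/def2-TZVP//B3LYP-D3(BJ)/def2-SVP in the gas phase that comes to 9.3 kcal/mol. For the saddle point the computed result is a barrier in electronic energy above the separated molecules at ωB97M-V/def2-TZVP//B3LYP-D3(BJ)/def2-SVP in the gas phase that comes to 47.7 kcal/mol. And the shift? Note it down: set against B3LYP-D3(BJ)/def2-SVP, ωB97M-V/def2-TZVP//B3LYP-D3(BJ)/def2-SVP raises the barrier, counted from the separated molecules, by 10.0 kcal/mol, both in electronic energy in the gas phase.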